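Six atoms make up the ring in which the bonds change in `N#C[C:5]1=[CH:7]C[CH:4]=[CH:2]1.C[C:9](C1CC1)=[S:3]>>C[C@:9]1(C2CC2)[C@H:7]2C[C@H:4]([CH:2]=[C:5]2C#N)[S:3]1`: C7, C5, C2, C4, S3 and C9. As drawn, from left to right, this step is a hetero-Diels-Alder reaction of a diene with a thiocarbonyl compound. In the five-membered ring of the diene, a double bond joins C5 to C7 and another joins C2 to C4, a methylene carbon links C7 to C4, and C5 carries the cyano group. The thiocarbonyl compound brings C9, which bears a methyl and a cyclopropyl group and is double-bonded to S3. C7-C9 and C4-S3 are the two new bonds. C5-C2 rises to a double bond, C7-C5 and C2-C4 drop to single bonds, and C9-S3 drops to a single bond. The saddle point is exo, with cyclopropyl as the reference group.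

How high is this saddle point, and in which kind of energy is its height to be quoted? One saddle point carries several barriers, each correct in its own terms. The setting, unless another is named: electronic energy, ωB97M-V/def2-TZVP//B3LYP-D3(BJ)/def2-SVP, the gas phase, with a barrier measured from the separated molecules. In that setting the step has an 11.5 kcal/mol barrier in electronic energy above the separated molecules at ωB97M-V/def2-TZVP//B3LYP-D3(BJ)/def2-SVP in the gas phase.

From here the kinds of energy form a ladder. Its first rung brings a 13.2 kcal/mol barrier in electronic energy with zero-point energy above the separated molecules at ωB97M-V/def2-TZVP//B3LYP-D3(BJ)/def2-SVP in the gas phase. The second rung brings a 12.5 kcal/mol barrier in enthalpy above the separated molecules at ωB97M-V/def2-TZVP//B3LYP-D3(BJ)/def2-SVP in the gas phase. The third rung brings a 27.3 kcal/mol barrier in free energy (harmonic, 1 atm) above the separated molecules at ωB97M-V/def2-TZVP//B3LYP-D3(BJ)/def2-SVP in the gas phase.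

The soft vibrations then receive a treatment of their own. In the treatment of low modes after Grimme, each vibration's entropy lies between that of a harmonic oscillator and that of a free rotor, the softer the vibration the closer to the rotor, while zero-point energy and enthalpy stay harmonic. With that treatment the step has a 27.5 kcal/mol barrier in free energy (low modes after Grimme, 1 atm) above the separated molecules at ωB97M-V/def2-TZVP//B3LYP-D3(BJ)/def2-SVP in the gas phase.

The last choice on the ladder is the standard state. With the other standard state, the harmonic treatment brings a 25.4 kcal/mol barrier in free energy (harmonic, 1 M) above the separated molecules at ωB97M-V/def2-TZVP//B3LYP-D3(BJ)/def2-SVP in the gas phase. The treatment after Grimme, in that same standard state, brings a 25.6 kcal/mol barrier in free energy (low modes after Grimme, 1 M) above the separated molecules at ωB97M-V/def2-TZVP//B3LYP-D3(BJ)/def2-SVP in the gas phase.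

What happens when the structures stay and the electronic energy alone is computed anew at other levels? Keeping the structures of the saddle point and of the minima on both sides as B3LYP-D3(BJ)/def2-SVP gave them, the barrier in electronic energy above the separated molecules in the gas phase is 5.6 kcal/mol at B3LYP-D3(BJ)/def2-SVP, 11.3 kcal/mol at M06-2X/def2-TZVP, 14.3 kcal/mol at ωB97X-D/def2-TZVP and 11.5 kcal/mol at ωB97M-V/def2-TZVP. Two of these steps along the row can be named on their own. From B3LYP-D3(BJ)/def2-SVP to M06-2X/def2-TZVP//B3LYP-D3(BJ)/def2-SVP the barrier, counted from the separated molecules, rises by 5.7 kcal/mol; both barriers are in electronic energy in the gas phase. From B3LYP-D3(BJ)/def2-SVP to ωB97X-D/def2-TZVP//B3LYP-D3(BJ)/def2-SVP the barrier, counted from the separated molecules, rises by 8.7 kcal/mol; both barriers are in electronic energy in the gas phase.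

Where does the step lead? In `C[C@@:9]1(C2CC2)[S:3][C@H:4]2[CH:2]=[C:5](C#N)[C@@H:7]1C2` three bridges join C7 and C4: the methylene carbon, the pair C5 and C2, and the pair C9 and S3. The step has a reaction energy that comes to -15.1 kcal/mol in electronic energy between the minima at the two ends of the path at B3LYP-D3(BJ)/def2-SVP in the gas phase. The step also has a reaction energy that comes to -19.5 kcal/mol in electronic energy between the minima at the two ends of the path at ωB97M-V/def2-TZVP//B3LYP-D3(BJ)/def2-SVP in the gas phase.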